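`[H]/[N:2]=[CH:9]/[C:6](C)(C)[CH2:7][NH:8]N`

N2-H8 forms, while H8-N8 breaks and C6-C7 breaks. That is the whole list of bonds made and cut when `[H]/N=C/C(C)(C)CNN` falls apart into `CC(C)=CN` and `C=NN`. With labels the step reads `[H]/[N:2]=[CH:9]/[C:6](C)(C)[CH2:7][NH:8]N>>C[C:6](C)=[CH:9][NH2:2].N[N:8]=[CH2:7]`.

What happens to the bonds in between? In the drawn structures C7-N8 rises to a double bond and C6-C9 rises to a double bond, and N2-C9 drops to a single bond. The imine nitrogen N2 takes up the hydrogen that N8 gives away, and the chain is cut between the carbon that bears the two methyl groups and the methylene carbon.

Which atoms take part at the saddle point? They are N2, H8, N8, C7, C6 and C9, and at the transition state these reacting atoms form a ring of six atoms. The saddle point and the minima on both sides of it were optimised at B3LYP-D3(BJ)/def2-SVP; each further level named below is a single point on those structures.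

How high is the barrier, and what does the step cost from end to end? A convention comes before any value: energies are given in electronic energy at B3LYP-D3(BJ)/def2-SVP in the gas phase, unless something else is named, and a barrier is counted from the minimum at the reactant end of the path. At the geometry's own level the calculation finds a 34.9 kcal/mol barrier in electronic energy above the minimum at the reactant end of the path at B3LYP-D3(BJ)/def2-SVP in the gas phase. Between the two ends of the path stands a reaction energy in electronic energy between the minima at the two ends of the path at B3LYP-D3(BJ)/def2-SVP in the gas phase that comes to 6.7 kcal/mol.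

What does the sister level with the same basis set give? For the climb it yields a 35.1 kcal/mol barrier in electronic energy above the minimum at the reactant end of the path at B3LYP/def2-SVP//B3LYP-D3(BJ)/def2-SVP in the gas phase. As for the difference, set against B3LYP-D3(BJ)/def2-SVP, B3LYP/def2-SVP//B3LYP-D3(BJ)/def2-SVP moves the barrier, counted from the minimum at the reactant end of the path, by 0.2 kcal/mol, which counts as about the same, both in electronic energy in the gas phase. The two fragments come out with a reaction energy in electronic energy between the minima at the two ends of the path at B3LYP/def2-SVP//B3LYP-D3(BJ)/def2-SVP in the gas phase that comes to 3.8 kcal/mol.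

What about the two levels with the other basis set? The one taken up next assigns the step a 41.2 kcal/mol barrier in electronic energy above the minimum at the reactant end of the path at M06-2X/def2-TZVP//B3LYP-D3(BJ)/def2-SVP in the gas phase. Set against B3LYP-D3(BJ)/def2-SVP, M06-2X/def2-TZVP//B3LYP-D3(BJ)/def2-SVP raises the barrier, counted from the minimum at the reactant end of the path, by 6.3 kcal/mol, both in electronic energy in the gas phase. For the fragmentation as a whole there is a reaction energy in electronic energy between the minima at the two ends of the path at M06-2X/def2-TZVP//B3LYP-D3(BJ)/def2-SVP in the gas phase that comes to 10.2 kcal/mol.

And the remaining level? Here the single points produce a 42.7 kcal/mol barrier in electronic energy above the minimum at the reactant end of the path at ωB97M-V/def2-TZVP//B3LYP-D3(BJ)/def2-SVP in the gas phase. Set against B3LYP-D3(BJ)/def2-SVP, ωB97M-V/def2-TZVP//B3LYP-D3(BJ)/def2-SVP raises the barrier, counted from the minimum at the reactant end of the path, by 7.8 kcal/mol, both in electronic energy in the gas phase. The end-to-end balance is a reaction energy in electronic energy between the minima at the two ends of the path at ωB97M-V/def2-TZVP//B3LYP-D3(BJ)/def2-SVP in the gas phase that comes to 11.4 kcal/mol.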